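`COC(=O)[CH:3]=[N+:6]=[N-:5].COB(OC)[C:1]#[CH:2]`

Bonds to make: C3-C1 and N5-C2, as `COC(=O)[CH:3]=[N+:6]=[N-:5].COB(OC)[C:1]#[CH:2]>>COB(OC)[C:1]1=[CH:2][N:5]=[N:6][C@H:3]1C(=O)OC` draws it. As drawn, from left to right, this step is a 1,3-dipolar cycloaddition of a diazo compound to an alkyne. Nothing breaks outright: C3-N6 drops to a single bond, and C1-C2 goes from triple to double. The diazo compound is methyl diazoacetate, `COC(=O)[CH:3]=[N+:6]=[N-:5]`: C3 carries one hydrogen and the methyl ester group and is double-bonded to N6, which has the formal plus charge, while the terminal N5 has the formal minus charge. The alkyne is `[CH:2]#[C:1]B(OC)OC`, with a hydrogen on the terminal C2 and a dimethoxyboryl group on C1, the boron attached directly to the triple bond. The new bonds pair the ester-bearing carbon with the boron-bearing carbon, and the terminal nitrogen with the terminal alkyne carbon. The product `COB(OC)[C:1]1=[CH:2][N:5]=[N:6][C@H:3]1C(=O)OC` is an uncharged five-membered ring of C1, C2, N5, N6 and C3, in which C3 is a saturated stereocentre bearing hydrogen and the ester group. On geometries from B3LYP-D3(BJ)/def2-SVP throughout: electronic energies in the gas phase, with barriers from the complex of the two partners. This step's barrier is 26.2 kcal/mol at M06-2X/def2-TZVP and 24.8 kcal/mol at ωB97M-V/def2-TZVP: it moves by -1.4 kcal/mol. The median move among 54 steps of its class computed alike is -1.5 kcal/mol; the middle eight tenths reach from -2.1 kcal/mol to -1.1 kcal/mol: this step lies inside that span. For a next step computed alike, put the ωB97M-V/def2-TZVP barrier at the M06-2X/def2-TZVP barrier plus the class's median, allowance 0.6 kcal/mol: eight of ten or more of the counted steps lay inside. This step's own barriers, 26.2 kcal/mol at M06-2X/def2-TZVP and 24.8 kcal/mol at ωB97M-V/def2-TZVP, differ by 1.4 kcal/mol; once the median is added the distance is 0.1 kcal/mol (the sum: 24.7 kcal/mol): within the allowance. This step is itself among the 54 steps counted.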